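Which groups sit on or next to the reacting atoms? The step as drawn is `C[n:9]1[n:5][c:4](-c2ccc(C#N)cc2)[o:3][c:8]1=O>>C[N-:9][N+:5]#[C:4]c1ccc(C#N)cc1.O=[C:8]=[O:3]`.

The step drawn here, read from left to right, is a loss of carbon dioxide from a 1,3,4-oxadiazol-2(3H)-one to a nitrile imine.

What does the reactant hold at its reacting atoms? It is a single neutral molecule with a five-membered ring of N9, N5, C4, O3 and C8. A methyl group sits on N9. C4 bears a phenyl ring with a cyano group at its para position. C8 bears a carbonyl oxygen outside the ring.

What stands on the product side? There are two molecules. One is the open-chain nitrile imine, in which the atoms N9, N5 and C4 form a chain ending in the cyano-substituted phenyl ring. The other is carbon dioxide, made up of C8, O3 and the carbonyl oxygen of the reactant.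

Which bonds are gone? Two bonds break, C4-O3 and N9-C8. Both lie in the ring, so the ring is cut into a piece of three atoms and a piece of two.

Which bonds are new on the product side? No pair of atoms is joined that was unjoined in the reactant. C4-N5, drawn double in the ring, rises to a triple bond. C8-O3, drawn single in the ring, rises to a double bond.

Where do formal charges appear? The reactant has none. In the nitrile imine, N5 has a positive formal charge and N9 a negative one.

Each reaction energy is the difference between the separate, relaxed molecules of the two sides: what the product side has, less what the reactant side has; geometries, harmonic frequencies and energies are all computed at B3LYP-D3(BJ)/def2-SVP in the gas phase; throughout this class one molecule becomes two; free energies are for ideal gases at 298.15 K, each species at 1 atm.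

This step's reaction energy is 49.4 kcal/mol in electronic energy and 32.3 kcal/mol in free energy: a correction of -17.1 kcal/mol.

One molecule ends as two, so vibration has turned into free motion: the entropy term alone comes to -14.3 kcal/mol; the rest of the correction, -2.8 kcal/mol, is zero-point energy and thermal enthalpy.

Class aside, over 8,144 computed steps in which one molecule becomes two, none larger than 24 non-hydrogen atoms, the median correction is -15.1 kcal/mol, four in five from -17.1 kcal/mol to -13.3 kcal/mol; where no class is known, take 15.1 kcal/mol off the electronic reaction energy and keep a margin of 2.0 kcal/mol. That margin comes from the steps counted, most of which lose a small molecule, and does not hold for every class: many steps that split a molecule take off about 18 kcal/mol.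

Within the class, over 111 counted steps, the correction has its median at -16.4 kcal/mol; -16.9 kcal/mol to -15.7 kcal/mol holds four of five; this step lies under that range.

To estimate the reaction energy in free energy of a further step of this class, take 16.4 kcal/mol off its electronic reaction energy and allow 0.7 kcal/mol, as far as that range reaches from the median; neither margin says how accurate a reaction energy is at this level: each measures the spread of the correction.

Worked on this step, the rule by the count of molecules gives 34.3 kcal/mol; computed: 32.3 kcal/mol; 2.0 kcal/mol apart, inside the count's margin of 2.0 kcal/mol.

By the class's median, 49.4 kcal/mol less 16.4 kcal/mol, the estimate for this step is 33.0 kcal/mol: a gap of 0.7 kcal/mol to the computed 32.3 kcal/mol, inside the class's margin of 0.7 kcal/mol; on this step the class's rule is the closer of the two; a step beyond the end of the class's range that lies nearer the median can still lie inside the class's margin, which is that range's longer side.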